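Student: When a hydroperoxide anion meets allyl fluoride, what happens to the bonds on the way from one side to the other, and where on that way is the top?

Tutor: Let us begin at the reactant end, with both molecules still as they are drawn. One partner is `O[O-:5]`, two oxygen atoms joined to each other, one of them carrying a hydrogen and the other, O5, carrying the formal negative charge. The second partner is `C=C[CH2:2][F:6]`, a chain of three carbon atoms with a double bond at one end and, at the opposite end, the methylene carbon C2, which holds the fluorine F6. On the product side stand `C=C[CH2:2][O:5]O` and `[F-:6]`. Comparing the two sides tells you what has to happen. O5-C2 forms. C2-F6 breaks. The double bond, the oxygen-oxygen bond and every bond to hydrogen are drawn alike on both sides, and the formal negative charge ends on fluorine.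

That leaves several open questions. How long are the two changing bonds at the start of the stretch in which they change? Where on that stretch does the transition state lie? Which of the two bonds has come further there? And how high is the top?

To follow the bonds we need a measure and a convention. For the measure, bond orders are Wiberg bond orders in the IAO basis. For the energies, unless something else is named, an energy here is an electronic energy at B3LYP-D3(BJ)/ma-def2-SVP (with p functions on hydrogen) in a conductor-like polarizable continuum model of acetonitrile, and a barrier is counted from the complex of the two partners; the geometries were optimised in that medium too.

Now step onto the path at its reactant end and look at carbon C2, with O5 on one hand and F6 on the other. In the calculation, 2% into the stretch of the path in which the bonds change, the electronic energy at B3LYP-D3(BJ)/ma-def2-SVP (with p functions on hydrogen) in a conductor-like polarizable continuum model of acetonitrile stands at 3.0 kcal/mol above the complex of the two partners; O5-C2 is 2.62 Å long (bond order 0.05), C2-F6 is 1.44 Å long (0.78).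

From here, keep your eye on the same three atoms and walk toward the top of the profile. What to look for next is the pair of distances around C2 at the summit, and the two bond orders that go with them. As for the location of the summit, the transition state comes at 48% of the stretch of the path in which the bonds change. Right beside it, 49% into the stretch of the path in which the bonds change, the electronic energy at B3LYP-D3(BJ)/ma-def2-SVP (with p functions on hydrogen) in a conductor-like polarizable continuum model of acetonitrile stands at 11.6 kcal/mol above the complex of the two partners; O5-C2 is 2.09 Å long (bond order 0.33), C2-F6 is 1.83 Å long (0.40).

You asked, in effect, whether this saddle point leans toward one side. On that matter, judged by how far the bond changes have come, the transition state is central. As for the two bonds themselves, at the transition state, C2-F6 is further along than O5-C2. You can also ask where each bond passes the middle of its own change. The computed path has it that C2-F6 reaches half of its change at 48% of the stretch of the path in which the bonds change, and O5-C2 reaches half of its change at 60% of that stretch. Is there any resting place between the two events, some intermediate along the way? In the computed profile, the path has a single stage.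

The last question is the height. The optimised structures yield an 11.6 kcal/mol barrier in electronic energy above the complex of the two partners at B3LYP-D3(BJ)/ma-def2-SVP (with p functions on hydrogen) in a conductor-like polarizable continuum model of acetonitrile. Energies taken again on the same geometries with a second functional yield a 14.0 kcal/mol barrier in electronic energy above the complex of the two partners at ωB97M-V/def2-TZVP//B3LYP-D3(BJ)/ma-def2-SVP (with p functions on hydrogen) in a conductor-like polarizable continuum model of acetonitrile.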